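`FC(F)(F)OC[C:5]#[CH:6].C[S:7][OH:2]`

C6-H2 and C5-S7 have to be made and O2-H2 has to be broken in `FC(F)(F)OC[C:5]#[CH:6].C[S:7][OH:2]>>C[S@@:7]([C:5](COC(F)(F)F)=[CH2:6])=[O:2]`. The left-hand partner is `[CH:6]#[C:5]COC(F)(F)F`, a terminal alkyne: C6 carries its one hydrogen, and C5 carries the methylene group that leads through an oxygen to the trifluoromethyl group. The right-hand partner is `C[S:7][OH:2]`: S7 bears a methyl group and O2, and O2 bears H2. On the right of the arrow stands `[CH2:6]=[C:5](COC(F)(F)F)[S@:7](C)=[O:2]`. There S7 bears its methyl group, O2 and also C5, and H2 has moved from O2 to C6, which now has two hydrogens. C6-C5 is a triple bond in the drawing on the left and a double bond in the drawing on the right, and S7-O2 goes from a single bond to a double bond. The five atoms in play are H2, O2, S7, C5 and C6.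

The step drawn here, read from left to right, is a syn addition of a sulfenic acid to an alkyne over five centres, giving the vinyl sulfoxide.

Two conventions come in here. Bond orders are Wiberg bond orders in the IAO basis. For the energies, unless something else is named, an energy here is an electronic energy at B3LYP-D3(BJ)/def2-SVP in the gas phase and a barrier is counted from the complex of the two partners. The atoms to look at are H2, with its distances to O2 and C6, and S7, with its distance to C5. At 3% of the stretch of the path in which the bonds change, the electronic energy at B3LYP-D3(BJ)/def2-SVP in the gas phase is 5.6 kcal/mol above the complex of the two partners, with C6-H2 at 1.92 Å (bond order 0.06), C5-S7 at 2.85 Å (0.06), O2-H2 at 0.98 Å (0.80).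

Where on the path does the transition state lie? The transition state lies at 55% of the stretch of the path in which the bonds change. In the calculation this saddle point has a barrier of 15.6 kcal/mol at B3LYP-D3(BJ)/def2-SVP in the gas phase, in electronic energy, above the complex of the two partners. Right beside it stands a barrier of 18.0 kcal/mol at ωB97M-V/def2-TZVP//B3LYP-D3(BJ)/def2-SVP in the gas phase, in electronic energy, above the complex of the two partners.

How much of the change in bond order is done at that saddle point? At the transition state the three forming and breaking bonds stand, on average, at 41% of their change in bond order; under 40% counts as early and over 60% as late, so it is central; the per cent of the stretch measures something else, the place on the way. The path runs in one stage.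

H2 passes from O2 to C6, and the open matter for O2-H2 and C6-H2 is one of timing. Do the two change together or one after the other? Along the path O2-H2 and C6-H2 change together. At the transition state, O2-H2 and C6-H2 are about equally far along.

And where on the stretch do O2-H2, C6-H2 and C5-S7 each stand at their midpoint? O2-H2 is half changed at 58% of the stretch of the path in which the bonds change, and C6-H2 is half changed at 58% of that stretch. For the bond at S7, C5-S7 is half changed at 57% of that stretch.

What remains are the bonds at S7 and H2 beyond the saddle point: C5-S7, C6-H2 and O2-H2. At 97% of the stretch of the path in which the bonds change, the electronic energy at B3LYP-D3(BJ)/def2-SVP in the gas phase is 10.1 kcal/mol below the complex of the two partners, with C6-H2 at 1.10 Å (bond order 0.89), C5-S7 at 2.01 Å (0.75), O2-H2 at 1.98 Å (0.05).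

The path goes on beyond the point at 97% of that stretch: the energy there is still 7.2 kcal/mol above the minimum at the product end of the path. The calculation gives a reaction energy of -17.3 kcal/mol at B3LYP-D3(BJ)/def2-SVP in the gas phase, in electronic energy, between the minima at the two ends of the path. A basis as small as def2-SVP describes oxidised sulfur poorly. B3LYP-D3(BJ)/def2-SVP puts this step's reaction energy too high: on the same geometries ωB97M-V/def2-TZVP gives -25.6 kcal/mol.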